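`C1CC1[CH2:5][OH:1].C[C:6](C(F)(F)F)=[O:4]>>C1CC1[CH:5]=[O:1].C[C@H:6](C(F)(F)F)[OH:4]`

`N#Cc1cccc([CH2:5][OH:1])c1.C[C:6](C(F)(F)F)=[O:4]>>N#Cc1cccc([CH:5]=[O:1])c1.C[C@H:6](C(F)(F)F)[OH:4]`

Taken from left to right as drawn, the one reaction is an uncatalysed transfer of two hydrogens from an alcohol to a carbonyl group and so is the other.

The cyclopropyl member and the 3-cyanophenyl member share one partner on the left-hand side: a ketone whose carbonyl carbon C6 bears a methyl group and a trifluoromethyl group, with O4 as its carbonyl oxygen. They also share one product on the right-hand side: the secondary alcohol in which C6 bears those two groups and O4 is the hydroxyl oxygen. The second partner on the left-hand side is a primary alcohol in each member, with C5 bearing the hydroxyl oxygen O1. Its counterpart on the right-hand side is an aldehyde, with C5 as the carbonyl carbon and O1 as the carbonyl oxygen.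

The bond changes are the same in both members. H5-C6 is a new bond and H1-O4 is a new bond. H5-C5 is lost and O1-H1 is lost. C5-O1 rises to a double bond, and C6-O4 drops to a single bond.

The one group that changes is the group on C5: a cyclopropyl group in the cyclopropyl member, a 3-cyanophenyl group in the 3-cyanophenyl member. On both sides of each reaction, that group is attached directly to C5, through one of its ring carbons. The cyano group of the 3-cyanophenyl member stands on the benzene ring, two ring bonds away from the ring carbon that bears C5.

The reaction energies compared are electronic ones, from the single level B3LYP-D3(BJ)/def2-SVP; one definition serves both members: right-hand side less left-hand side, taken between the separate, relaxed molecules of the two sides; in the solvent model no structure is relaxed again: reactants and products stand as optimised in the gas phase; reaction energies are ranked with their signs, the more negative being the lower, and not ranked at 1.0 kcal/mol or less apart.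

Taken in the gas phase, the reaction energy is -8.5 kcal/mol in the cyclopropyl member's case and -7.9 kcal/mol in the 3-cyanophenyl member's: a difference of 0.6 kcal/mol, too close to call.

The reaction energies in a conductor-like polarizable continuum model of acetonitrile are -8.8 kcal/mol (the cyclopropyl member) and -7.6 kcal/mol (the 3-cyanophenyl member), so that the cyclopropyl member lies 1.2 kcal/mol lower.

The difference, the 3-cyanophenyl member's reaction energy less the cyclopropyl member's, is itself a reaction energy: that of a formal exchange, the 3-cyanophenyl member's reaction run forwards and the cyclopropyl member's run backwards.

The step from the gas phase to the conductor-like model of acetonitrile changes the reaction energy of the cyclopropyl member by -0.3 kcal/mol and that of the 3-cyanophenyl member by +0.3 kcal/mol; that takes the difference from +0.6 kcal/mol to +1.2 kcal/mol: a change of 0.6 kcal/mol.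

For 242 pairs from 215 reactions of the class, the median shift of a reaction energy is 0.8 kcal/mol in size, the median change of a difference 0.5 kcal/mol; eight in ten differences change by 1.1 kcal/mol or less; of 153 pairs with a lower member in the gas phase, that member is still the lower in the conductor-like model of acetonitrile in 143, the other one in none, and the call is too close in 10; this pair was itself counted.

Given a further pair from this class, the difference in the gas phase is kept as the estimate in the conductor-like model of acetonitrile, with 1.1 kcal/mol either way covering eight cases out of ten; the lower member stays the lower in 143 of 153 pairs that can be ranked; one reaction energy alone shifts by 0.8 kcal/mol in the median, more than the 0.5 kcal/mol of a difference but short of double; the accuracy of the continuum model is not what these counts test.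

In this pair the difference changes by 0.6 kcal/mol, within the rule's 1.1 kcal/mol; the call is too close in the gas phase; in the conductor-like model of acetonitrile the lower reaction energy belongs to the cyclopropyl member.

How often such an estimate holds was counted on some computed cases of the class; for further cases it may hold less often.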